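Notes for later, one step, several levels. The drawing: `C[N+:2](=[CH2:7])[CH-:10][C:3](Cl)=[C:8](C)[CH3:1]>>C[N:2]([CH3:7])/[CH:10]=[C:3](/Cl)[C:8](C)=[CH2:1]`. N2 carries a methyl group, the methylene C7 and C10. C10 is joined to C3, which bears the chlorine and is double-bonded to C8. C8 holds a methyl group and C1, and C1 is the methyl carbon with H1 on it.

As drawn, from left to right, this step is a [1,6] shift of hydrogen from a methyl group, cis to the dipole on the far carbon of the vinyl group, to the methylene end of a vinyl azomethine ylide, giving an N-methyl-1-aminodiene.

Reading the two sides against each other: H1-C1 breaks and H1-C7 forms, and C7 ends up as a methyl group on N2. The drawn skeleton changes with it. C1-C8 rises to a double bond, C3-C10 rises to a double bond, C8-C3 drops to a single bond and N2-C7 drops to a single bond.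

The saddle point and the minima on both sides were optimised at B3LYP-D3(BJ)/def2-SVP, and every other level here is a single point on those geometries. What does it cost to carry H1 from C1 over to C7? How far does that number differ from level to level? And what does the reaction energy come to at each one?

What follows is electronic energy at B3LYP-D3(BJ)/def2-SVP in the gas phase, with each barrier counted from the reactant at its lowest located minimum, wherever nothing else is named. Carrying H1 across meets a barrier of 4.9 kcal/mol at B3LYP-D3(BJ)/def2-SVP in the gas phase, in electronic energy, above the reactant at its lowest located minimum. Changing the basis set alone brings a barrier of 4.3 kcal/mol at B3LYP-D3(BJ)/6-31G(d)//B3LYP-D3(BJ)/def2-SVP in the gas phase, in electronic energy, above the reactant at its lowest located minimum. Next comes a barrier of 4.7 kcal/mol at PBE0-D3(BJ)/def2-TZVP//B3LYP-D3(BJ)/def2-SVP in the gas phase, in electronic energy, above the reactant at its lowest located minimum. The following two single points share a functional across two basis sets. One of them has a barrier of 4.6 kcal/mol at ωB97X-D/def2-SVP//B3LYP-D3(BJ)/def2-SVP in the gas phase, in electronic energy, above the reactant at its lowest located minimum. The other has a barrier of 5.8 kcal/mol at ωB97X-D/6-311+G(d,p)//B3LYP-D3(BJ)/def2-SVP in the gas phase, in electronic energy, above the reactant at its lowest located minimum. The final single point gives a barrier of 7.6 kcal/mol at ωB97M-V/def2-TZVP//B3LYP-D3(BJ)/def2-SVP in the gas phase, in electronic energy, above the reactant at its lowest located minimum.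

Now the two ends of the step, in the same order. The geometry's own level has a -19.8 kcal/mol reaction energy at B3LYP-D3(BJ)/def2-SVP in the gas phase, in electronic energy, between the reactant and the product, each at its lowest located minimum. Then come a -21.7 kcal/mol reaction energy at B3LYP-D3(BJ)/6-31G(d)//B3LYP-D3(BJ)/def2-SVP in the gas phase, in electronic energy, between the reactant and the product, each at its lowest located minimum and a -19.5 kcal/mol reaction energy at PBE0-D3(BJ)/def2-TZVP//B3LYP-D3(BJ)/def2-SVP in the gas phase, in electronic energy, between the reactant and the product, each at its lowest located minimum. The remaining single points have a -23.6 kcal/mol reaction energy at ωB97X-D/def2-SVP//B3LYP-D3(BJ)/def2-SVP in the gas phase, in electronic energy, between the reactant and the product, each at its lowest located minimum, then a -23.7 kcal/mol reaction energy at ωB97X-D/6-311+G(d,p)//B3LYP-D3(BJ)/def2-SVP in the gas phase, in electronic energy, between the reactant and the product, each at its lowest located minimum. The final entry is a -23.8 kcal/mol reaction energy at ωB97M-V/def2-TZVP//B3LYP-D3(BJ)/def2-SVP in the gas phase, in electronic energy, between the reactant and the product, each at its lowest located minimum.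

How far does each barrier stand from the value at the geometry's own level? With the basis set as the one change, in electronic energy in the gas phase, the change from B3LYP-D3(BJ)/def2-SVP to B3LYP-D3(BJ)/6-31G(d)//B3LYP-D3(BJ)/def2-SVP moves the barrier, counted from the reactant at its lowest located minimum, by 0.6 kcal/mol: the two values count as about the same. For the next single point, in electronic energy in the gas phase, the change from B3LYP-D3(BJ)/def2-SVP to PBE0-D3(BJ)/def2-TZVP//B3LYP-D3(BJ)/def2-SVP moves the barrier, counted from the reactant at its lowest located minimum, by 0.2 kcal/mol: the two values count as about the same. In the pair that shares a functional, in electronic energy in the gas phase, the change from B3LYP-D3(BJ)/def2-SVP to ωB97X-D/def2-SVP//B3LYP-D3(BJ)/def2-SVP moves the barrier, counted from the reactant at its lowest located minimum, by 0.3 kcal/mol: the two values count as about the same. For its second member, in electronic energy in the gas phase, the change from B3LYP-D3(BJ)/def2-SVP to ωB97X-D/6-311+G(d,p)//B3LYP-D3(BJ)/def2-SVP moves the barrier, counted from the reactant at its lowest located minimum, by 0.9 kcal/mol: the two values count as about the same. For the final single point, in electronic energy in the gas phase, the change from B3LYP-D3(BJ)/def2-SVP to ωB97M-V/def2-TZVP//B3LYP-D3(BJ)/def2-SVP raises the barrier, counted from the reactant at its lowest located minimum, by 2.7 kcal/mol.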